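`C[S@@:5]([CH2:8][CH3:6])=[N:4]C(=O)c1ccc(C(F)(F)F)cc1`

The bonds at stake are H6-N4, H6-C6 and C8-S5, in this reaction as drawn: `C[S@@:5]([CH2:8][CH3:6])=[N:4]C(=O)c1ccc(C(F)(F)F)cc1>>[CH2:6]=[CH2:8].C[S:5][NH:4]C(=O)c1ccc(C(F)(F)F)cc1`. The step drawn here, read from left to right, is a syn elimination of a sulfilimine over five centres, the nitrogen taking the beta hydrogen, giving an alkene and a sulfenamide.

On the left stands one molecule, `[CH3:6][CH2:8][S@:5](C)=[N:4]C(=O)c1ccc(C(F)(F)F)cc1`. Its sulfur, S5, carries three partners: a methyl group, an ethyl group bound through its methylene carbon C8, and N4, drawn with a double bond to S5. The drawing gives S5 a defined configuration. C6 is the methyl end of the ethyl group and holds H6 beside two further hydrogens. N4 holds no hydrogen on this side. Its other partner is a carbonyl carbon, and that carbonyl sits on a benzene ring with a trifluoromethyl group para to it.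

On the right stand two molecules. One is ethylene, `[CH2:6]=[CH2:8]`, made up of C6 and C8 with their hydrogens. The other is the sulfenamide `C[S:5][NH:4]C(=O)c1ccc(C(F)(F)F)cc1`, in which S5 has two partners, the methyl group and N4, while N4 bears the former H6 and the carbonyl carbon.

H6 passes from C6 to N4: H6-N4 is the new bond, and H6-C6 breaks. C8-S5 breaks as well, and the ethyl carbons leave sulfur. C6-C8, a single bond on the left, rises to a double bond. The sulfur-nitrogen bond, double on the left, is single on the right.

Reaction energies are differences between the separate, relaxed molecules of the two sides; all energies are electronic energies in the gas phase; only the level of the energy changes: the geometries are those of B3LYP-D3(BJ)/def2-SVP. The reaction energy of this step is 7.3 kcal/mol at M06-2X/def2-TZVP, 7.8 kcal/mol at ωB97M-V/def2-TZVP: the reaction energy shifts by +0.5 kcal/mol. Among the 39 steps counted for this class, the median shift is +1.1 kcal/mol and eight of ten fall between +0.5 kcal/mol and +1.5 kcal/mol; among those counted, this step lies at the lower end of that span. For a further step in this class, the class's rule gives its reaction energy at ωB97M-V/def2-TZVP as the one at M06-2X/def2-TZVP plus 1.1 kcal/mol; the margin is 0.6 kcal/mol (how far the span above reaches from its median); the margin tells how well the one level can stand in for the other in this class, not how accurate either is. Applied to this step, the rule turns 7.3 kcal/mol into 8.4 kcal/mol (plus 1.1 kcal/mol); the calculation at ωB97M-V/def2-TZVP has 7.8 kcal/mol, a gap of 0.6 kcal/mol, inside the margin.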